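`C[S@@:3](=[O:2])[S:5][CH2:4]c1c(F)c(F)c(F)c(F)c1F`

H4-O2 has to be made, and H4-C4 and S5-S3 have to be broken, in `C[S@@:3](=[O:2])[S:5][CH2:4]c1c(F)c(F)c(F)c(F)c1F>>C[S:3][OH:2].Fc1c(F)c(F)c([CH:4]=[S:5])c(F)c1F`. The step drawn here, read from left to right, is a syn elimination of a thiosulfinate over five centres, giving a thiocarbonyl compound and a sulfenic acid.

The reactant is a thiosulfinate, with its two sulfur atoms bonded to each other. S3 carries a methyl group, the doubly bonded O2 and S5, and the drawing fixes its configuration as a stereocentre. S5 has two neighbours, S3 and C4. C4 is a methylene carbon: it bears H4, a second hydrogen and a benzene ring with fluorine on each of the five other ring carbons.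

H4 passes from C4 to O2. S3-O2 drops to a single bond, and C4-S5 rises to a double bond. With S5-S3 broken, the molecule comes apart into two products. One is the sulfenic acid, in which S3 has two neighbours, the methyl carbon and O2, and O2 carries the former H4; S3 is no stereocentre here. The other is the thiocarbonyl compound, in which C4 bears S5, the second hydrogen and the fluorinated ring. At the saddle point, H4, O2, S3, S5 and C4 form a ring of five atoms.

A barrier is counted from the reactant at its lowest located minimum; no structure was relaxed in a solvent model: each such model acts on the gas-phase geometries as they are; all barriers rest on electronic energies from B3LYP-D3(BJ)/def2-SVP. For this step the calculation gives a barrier of 15.3 kcal/mol in the gas phase and of 16.7 kcal/mol in a conductor-like polarizable continuum model of acetonitrile; the shift with the change of medium is +1.4 kcal/mol. Taking the 89 counted steps of the class together, the median shift of the barrier is +0.9 kcal/mol; eight of ten lie between +0.1 kcal/mol and +1.5 kcal/mol; this step belongs to those counted and lies within that span. Turning to a further step of this class, to get the barrier in the conductor-like model of acetonitrile, add 0.9 kcal/mol to the one in the gas phase, the margin being 0.8 kcal/mol, the farthest that the span runs from its median; the margin tells how well the one medium's barrier can stand in for the other's, nothing on the continuum model's accuracy; with 0.8 kcal/mol of margin on 0.9 kcal/mol, eight cases of ten share the sign of the shift, while its size runs from +0.1 kcal/mol to +1.5 kcal/mol. This step's barrier by the rule is 15.3 kcal/mol plus 0.9 kcal/mol, which is 16.2 kcal/mol; in the conductor-like model of acetonitrile the calculation finds 16.7 kcal/mol, a distance of 0.5 kcal/mol, inside the margin; had nothing been added, 1.4 kcal/mol would lie between the two. Oxidised sulfur needs a larger basis than def2-SVP. With the geometries unchanged, a better level, ωB97M-V/def2-TZVP, gives this step a gas-phase barrier of 26.2 kcal/mol.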